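Let me start with what is drawn. I take the aminomethyl member as my template: `[H]/N=[C:6](\[CH:7]=O)[C:1](CN)=[CH2:2]>>N=[C:6]=[C:1](CN)[CH2:2][CH:7]=O`. I see an imine carbon, C6, that bears a formyl group through C7. C6 is also joined to C1, and C1 carries a double bond to the methylene end C2. The chain of interest is C7, C6, C1, C2.

What has to happen? C7-C2 forms. C6-C7 breaks. The formyl group moves from one end of the three-carbon unit to the other. C1-C2 drops to a single bond and C6-C1 rises to a double bond. The product is a cumulated unit of nitrogen, C6 and C1, with the aldehyde now hanging on C2. The reacting atoms C7, C6, C1 and C2 form a ring of four atoms at the transition state. I commit to that. It is shared by all four members.

Now what differs. Only the group on C1 changes. C1 is the middle carbon of the unit, and the migrating C7 is bonded to it neither at the start nor at the end. The aminomethyl member is `[H]/N=[C:6](\[CH:7]=O)[C:1](=[CH2:2])CN`. The methyl member is `[H]/N=[C:6](\[CH:7]=O)[C:1](=[CH2:2])C`. The amino member is `[H]/N=[C:6](\[CH:7]=O)[C:1](=[CH2:2])N`. The formyl member is `[H]/N=[C:6](\[CH:7]=O)[C:1](=[CH2:2])C=O`. I sort them as drawn. In two members a saturated carbon is attached to C1: aminomethyl and methyl. In the amino member a nitrogen with its lone pair sits directly on C1. In the formyl member a second carbonyl carbon sits directly on C1.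

What would someone say from the structures alone? The forecaster reasoned that a group on the middle carbon would have little hold on the transition state. It thought that the group would act mainly on the reactant, where the double bond from C1 to C2 is conjugated onward to the imine and the formyl group. The forecaster argued that a directly attached amino group would stabilise the starting material through what it mistook for a push-pull arrangement (the amino group and the imine both sit on C1, so they are only cross-conjugated), and that this gain would be lost as the double bond is consumed. The amino member should therefore face the highest barrier. The forecaster thought that the formyl group would also extend the conjugation of the reactant, though only as a cross-conjugated partner, and expected it to come second highest. The aminomethyl group was expected to behave like a slightly larger methyl and to lie just above it. Methyl should then give the lowest barrier.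

Now I need energies, and I fix the convention before any of them: energies are given in electronic energy at ωB97M-V/def2-TZVP//B3LYP-D3(BJ)/def2-SVP in the gas phase, unless something else is named, and a barrier is counted from the minimum at the reactant end of the path.

On the ranking of the four, the blind forecast that the barriers would rise in the order the methyl member, the aminomethyl member, the formyl member and the amino member does not hold: in rising order of the barrier in electronic energy above the minimum at the reactant end of the path at ωB97M-V/def2-TZVP//B3LYP-D3(BJ)/def2-SVP in the gas phase: the amino member, 57.8 kcal/mol; the aminomethyl member, 62.6 kcal/mol, and the methyl member, 62.7 kcal/mol, about the same; the formyl member, 72.9 kcal/mol. The spread that comes with this is a range of 15.1 kcal/mol between the lowest and the highest value of the barrier in electronic energy above the minimum at the reactant end of the path at ωB97M-V/def2-TZVP//B3LYP-D3(BJ)/def2-SVP in the gas phase in the series.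

Next question. How does the four-membered ring look at the saddle point in each member? I take the forming bond. The optimised structures give, in rising order of the length of C7-C2 at the transition state: the amino member, 1.77 Å; the methyl member, 1.92 Å; the aminomethyl member, 1.96 Å; the formyl member, 2.06 Å. Then the breaking bond, in rising order of the length of C6-C7 at the transition state: the amino member, 1.78 Å; the methyl member, 1.86 Å; the aminomethyl member, 1.91 Å; the formyl member, 2.02 Å.

I also want the two bonds side by side within a member. In the four-membered ring, C7-C2 at the transition state of the amino member, 1.77 Å, and C6-C7, 1.78 Å, are about the same. For the second carbonyl on C1, C6-C7 at the transition state of the formyl member, 2.02 Å, is shorter than C7-C2, 2.06 Å.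

Lengths are one thing, progress is another. A word on definitions: by bond order is meant the Wiberg bond order in the IAO basis, by charge the IAO charge, at B3LYP-D3(BJ)/def2-SVP. With that settled, at the transition state of the amino member, C7-C2 is further along than C6-C7. For the carbonyl-bearing case, at the transition state of the formyl member, C7-C2 is less advanced than C6-C7. In between, C6-C7 and C7-C2 are about equally far along at the transition state of the methyl member. As to the place of the saddle point on the path, the transition state is central in all four members.

I check the charges on the migrating carbon and its target. The calculation puts 0.19 e on C7 at the transition state of the amino member and -0.34 e on C2. The other directly conjugated member has 0.22 e on C7 at the transition state of the formyl member and -0.35 e on C2.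

Now the two ends of the path. What does each member pay or get back overall? The computed values run, in rising order of the reaction energy in electronic energy between the minima at the two ends of the path at ωB97M-V/def2-TZVP//B3LYP-D3(BJ)/def2-SVP in the gas phase: the formyl member, 1.4 kcal/mol; the aminomethyl member, 3.9 kcal/mol, and the methyl member, 4.3 kcal/mol, about the same; the amino member, 12.5 kcal/mol.

Does the reaction energy go along with the barrier here?

Among the four members, in every pair that differs in both, the lower barrier in electronic energy above the minimum at the reactant end of the path at ωB97M-V/def2-TZVP//B3LYP-D3(BJ)/def2-SVP in the gas phase goes with the higher reaction energy between the minima at the two ends of the path.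

And the C7-C2 distance at the transition state?

Among the four members, in every pair that differs in both, the lower barrier in electronic energy above the minimum at the reactant end of the path at ωB97M-V/def2-TZVP//B3LYP-D3(BJ)/def2-SVP in the gas phase goes with the shorter C7-C2 distance at the transition state.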